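`C[CH2:9][C:4](=[O:8])[N-:2][N+:1](C)(C)C`

An ethyl group sits on the carbonyl carbon C4, attached through its methylene carbon C9, and three methyl groups sit on N1, the neighbour of N2, in the step `C[CH2:9][C:4](=[O:8])[N-:2][N+:1](C)(C)C>>C[CH2:9][N:2]=[C:4]=[O:8].C[N:1](C)C`. As drawn, from left to right, this step is a Curtius-type rearrangement of an N-acyl aminimide, the carbon group passing from the acyl carbon to nitrogen as the tertiary amine leaves.

The starting material `C[CH2:9][C:4](=[O:8])[N-:2][N+:1](C)(C)C` is a single molecule with two formal charges on neighbouring atoms. Its chain runs from the ethyl group through C4, which carries O8, to N2, with the negative charge, and on to N1, with the positive charge. The product side holds two neutral molecules. One is ethyl isocyanate, `C[CH2:9][N:2]=[C:4]=[O:8]`, in which the ethyl group sits on N2 and C4 is bonded to N2 and O8 alone. The other is trimethylamine, `C[N:1](C)C`, with N1 still holding its three methyl groups. The new bond on the product side is C9-N2. C9-C4 and N2-N1 are gone. C4-N2 rises to a double bond.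

Electronic energies in the gas phase are used throughout; the geometries come from B3LYP-D3(BJ)/def2-SVP and stay the same at both levels; reaction energies are differences between the separate, relaxed molecules of the two sides. At M06-2X/def2-TZVP this step's reaction energy is -16.3 kcal/mol; at ωB97M-V/def2-TZVP it is -15.1 kcal/mol: a shift of +1.2 kcal/mol. For this class (33 counted steps), shifts run from +0.7 kcal/mol to +1.3 kcal/mol in eight cases of ten, with a median of +1.1 kcal/mol; among those counted, this step lies inside that span. As to a further step of the class, its reaction energy at M06-2X/def2-TZVP plus 1.1 kcal/mol stands for the one at ωB97M-V/def2-TZVP, give or take 0.4 kcal/mol, that span's farthest reach from its median; such a margin covers the move from one level to the other and says nothing of the error left at the second. This step by the rule: -16.3 kcal/mol plus 1.1 kcal/mol comes to -15.2 kcal/mol, against -15.1 kcal/mol at ωB97M-V/def2-TZVP, 0.1 kcal/mol away, inside the margin; taken over unchanged, the value at M06-2X/def2-TZVP would lie 1.2 kcal/mol from the one at ωB97M-V/def2-TZVP.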